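Start with what sits where on the drawing. The reaction of the phenyl member is `c1ccc([N+:7](=[CH2:1])[O-:8])cc1.O=C1OC[CH:3]=[CH:9]1>>O=C1OC[C@H:3]2[O:8][N:7](c3ccccc3)[CH2:1][C@@H:9]12`, with the phenyl group on N7 of the nitrone. The ethyl member uses `[CH2:1]=[N+:7]([O-:8])CC`, with an ethyl group on that same nitrogen. The other molecule is the same in both members, the five-membered unsaturated lactone `O=C1[CH:9]=[CH:3]CO1`. N7 gains no new bond itself. It is bonded to C1 and to O8, the two nitrone atoms that do, which puts the changed group right next to both reacting ends. C1-C9 forms, O8-C3 forms, and C1-N7 and C9-C3 each drop to a single bond. A new ring of five atoms closes onto the lactone.

The forecaster reasoned that an ethyl group on N7 would leave the filled orbital of the nitrone high and concentrated on C1 and O8. It reasoned that a phenyl group would lower that orbital and spread it over the ring, and that bending N7 on the way to the transition state would cost conjugation. The forecaster concluded that the ethyl member would have the lower barrier, and it guessed a figure for the gap.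

Barriers are counted from the separated molecules; unless something else is named they are given in electronic energy, in the gas phase, at ωB97M-V/def2-TZVP//B3LYP-D3(BJ)/def2-SVP. The members are compared by their endo transition states, and the exo ones are left out. The blind forecast that the ethyl member would have the lower barrier does not hold: the barrier in electronic energy above the separated molecules at ωB97M-V/def2-TZVP//B3LYP-D3(BJ)/def2-SVP in the gas phase for the ethyl member, 8.9 kcal/mol, is higher than that for the phenyl member, 5.7 kcal/mol. As for the size of the gap, the blind forecast of 2.0 kcal/mol for the gap by which the ethyl member would lie below the other, both barriers taken in electronic energy above the separated molecules at ωB97M-V/def2-TZVP//B3LYP-D3(BJ)/def2-SVP in the gas phase, came out 5.2 kcal/mol too large. Read from one member to the other, the barrier in electronic energy above the separated molecules at ωB97M-V/def2-TZVP//B3LYP-D3(BJ)/def2-SVP in the gas phase of the phenyl member lies 3.2 kcal/mol below that of the ethyl member.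

Now to the saddle points themselves. Charges are IAO charges and bond orders are Wiberg bond orders in the IAO basis, at B3LYP-D3(BJ)/def2-SVP. The group on N7 stands one bond from C1 and one bond from O8, and the question for each member is how far C1-C9 and O8-C3 have each come. O8-C3 and C1-C9 are about equally far along at the transition state of the phenyl member. Turning to the other nitrone, at the transition state of the ethyl member, O8-C3 and C1-C9 are about equally far along. Along the path as a whole, the transition state is central in both members. For the reacting atoms and the bonds between them, the two members are about the same in the mean share of their change in bond order that the two forming bonds have made, the charge on C1, the charge on O8, the charge on C9, the charge on C3 and the synchronicity, all at the transition state.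

The step ends at the fused rings `O=C1OC[C@H]2ON(c3ccccc3)C[C@@H]12` and `CCN1C[C@@H]2C(=O)OC[C@@H]2O1`, and for these two, the reaction energy in electronic energy between the separate, relaxed molecules of the two sides at ωB97M-V/def2-TZVP//B3LYP-D3(BJ)/def2-SVP in the gas phase for the phenyl member, -36.9 kcal/mol, is lower than that for the ethyl member, -34.7 kcal/mol. Finally, the barrier in electronic energy above the separated molecules at B3LYP-D3(BJ)/def2-SVP in the gas phase for the ethyl member, 3.6 kcal/mol, is higher than that for the phenyl member, -0.1 kcal/mol.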